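The step is drawn as `C/[N:4]=[CH:9]/N[CH2:3][CH:7]=O>>C[N:4]([CH:7]=O)[CH:9]1N[CH2:3]1`. The bonds that change in this step: a carbon-carbon bond forms, a carbon-nitrogen bond forms, a carbon-carbon bond breaks and a carbon-nitrogen double bond becomes a single bond; the members of its class, steps that start from one molecule, drawn from a public data set and recomputed here, share this pattern. Of a structure only the changing bonds, and which of them have an atom in common, decide on membership; 10 non-hydrogen atoms is the largest member's size. Two new bonds, C3-C9 and C7-N4, have to be made, C3-C7 has to be broken, and C9-N4 drops to a single bond. The reactant is an open chain: a methyl group stands on N4, N4 is double-bonded to C9, and C9 carries one hydrogen and a single bond to an unlabelled nitrogen with one hydrogen of its own. That nitrogen is attached to C3, a methylene carbon, and C3 is attached to C7, the carbon of an aldehyde group, which carries one hydrogen and the oxygen. C3 and C9 are linked through the unlabelled nitrogen alone, while N4 and C7 stand at the two ends of the stretch, four bonds apart. The product holds a three-membered ring, an aziridine made of C3, C9 and the unlabelled nitrogen, and C9 bears N4 as its substituent on that ring. N4 now carries the methyl group, C9 and C7, and is the nitrogen of a formamide group. Electronic energies in the gas phase, barriers from the minimum at the reactant end of the path; both levels on geometries from B3LYP-D3(BJ)/def2-SVP. At B3LYP/def2-SVP this step's barrier is 86.8 kcal/mol, at B3LYP-D3(BJ)/def2-SVP 85.1 kcal/mol: a move by -1.7 kcal/mol. Of its class 101 steps are computed alike: for them that move has a median of -0.6 kcal/mol, and eight of ten lie between -1.7 kcal/mol and 0.0 kcal/mol: this step lies at the lower edge of that span. The class's median move, -0.6 kcal/mol, is smaller than the allowance, so it is the allowance that counts; for a next step computed alike expect the barrier at B3LYP-D3(BJ)/def2-SVP within 1.1 kcal/mol of its barrier at B3LYP/def2-SVP plus the class's median: it held in eight of ten or more of these steps. Left as it stands, this step's 86.8 kcal/mol at B3LYP/def2-SVP lies 1.7 kcal/mol from its barrier at B3LYP-D3(BJ)/def2-SVP; the sum with the median, 86.2 kcal/mol, is 1.1 kcal/mol off, within the allowance. This step belongs to the 101 steps counted.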